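In `O=[N+]([O-])c1ccc([C:5]#[N+:6][CH2-:2])cc1` the para-nitrophenyl ring sits on C5, and C5 is linked through N6 to the bare methylene end C2. In `O=C[CH:8]=[CH2:3]` the formyl group sits on C8, and C3 is the unsubstituted end of the double bond between these two carbons. Each molecule thus offers two carbons to the other, and they can pair in two ways.

The substituted carbon at substituted carbon path, here the first path, is drawn as `O=[N+]([O-])c1ccc([C:5]#[N+:6][CH2-:2])cc1.O=C[CH:8]=[CH2:3]>>O=C[C@@H:8]1[C:5](c2ccc([N+](=O)[O-])cc2)=[N:6][CH2:2][CH2:3]1`. On it, C5-C8 forms and C2-C3 forms. The substituted carbon at unsubstituted carbon path, here the second path, is drawn as `O=[N+]([O-])c1ccc([C:5]#[N+:6][CH2-:2])cc1.O=C[CH:8]=[CH2:3]>>O=C[C@@H:8]1[CH2:2][N:6]=[C:5](c2ccc([N+](=O)[O-])cc2)[CH2:3]1`. On it, C5-C3 forms and C2-C8 forms. On both paths C8-C3 drops to a single bond and C5-N6 drops from a triple to a double bond. Both products, `O=C[C@H]1CCN=C1c1ccc([N+](=O)[O-])cc1` and `O=C[C@@H]1CN=C(c2ccc([N+](=O)[O-])cc2)C1`, hold a five-membered ring with one nitrogen. In the first product the carbon with the aryl ring and the carbon with the formyl group are neighbours, and in the second product a methylene group separates them.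

The forecaster reasoned that C5 would bond to the bare end C3 more readily than to C8 with its aldehyde. The forecaster thought that C3 would be the more electrophilic carbon of the alkene. The filled orbital of the other molecule should also reach onto C5, and the small end C2 should then be able to close onto C8. The forecaster expected that the second path would have the lower barrier, and it guessed a figure for the gap.

The setting, unless another is named: electronic energy, ωB97M-V/def2-TZVP//B3LYP-D3(BJ)/def2-SVP, the gas phase, with a barrier measured from the separated molecules. The blind forecast that the substituted carbon at unsubstituted carbon path would have the lower barrier does not hold: the barrier in electronic energy above the separated molecules at ωB97M-V/def2-TZVP//B3LYP-D3(BJ)/def2-SVP in the gas phase on the substituted carbon at unsubstituted carbon path, 0.1 kcal/mol, is higher than that on the substituted carbon at substituted carbon path, -1.1 kcal/mol. On the size of the gap, the blind forecast of 2.0 kcal/mol for the gap by which the substituted carbon at unsubstituted carbon path would lie below the other, both barriers taken in electronic energy above the separated molecules at ωB97M-V/def2-TZVP//B3LYP-D3(BJ)/def2-SVP in the gas phase, came out 3.2 kcal/mol too large.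

The transition states themselves remain to be followed. The bond orders are of Wiberg's kind, in the IAO basis and the charges are IAO charges, at B3LYP-D3(BJ)/def2-SVP. Both transition states are s-trans at the carbonyl group on C8. The optimised saddle point of the first path shows C5-C8 at 2.56 Å and C2-C3 at 2.45 Å at the transition state of the substituted carbon at substituted carbon path. That of the second path shows C5-C3 at 2.35 Å and C2-C8 at 2.70 Å at the transition state of the substituted carbon at unsubstituted carbon path. As for their position along the paths, the transition state is early in both paths.

The substituted carbon at substituted carbon path is favoured over the substituted carbon at unsubstituted carbon path, of the paths computed. Between the two barriers, the barrier in electronic energy above the separated molecules at ωB97M-V/def2-TZVP//B3LYP-D3(BJ)/def2-SVP in the gas phase of the substituted carbon at unsubstituted carbon path lies 1.2 kcal/mol above that of the substituted carbon at substituted carbon path.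

At the aryl-bearing carbon, the charge on C5 at the transition state of the substituted carbon at substituted carbon path, 0.05 e, and that at the transition state of the substituted carbon at unsubstituted carbon path, 0.05 e, are about the same. At the methylene end of the same molecule, the charge on C2 at the transition state of the substituted carbon at substituted carbon path, -0.25 e, is more negative than that at the transition state of the substituted carbon at unsubstituted carbon path, -0.21 e.

The two products have their own energies as well: the reaction energy in electronic energy between the separate, relaxed molecules of the two sides at ωB97M-V/def2-TZVP//B3LYP-D3(BJ)/def2-SVP in the gas phase on the substituted carbon at substituted carbon path, -76.5 kcal/mol, is higher than that on the substituted carbon at unsubstituted carbon path, -78.1 kcal/mol.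

The functional used for the geometries gives its own pair of barriers. The barrier in electronic energy above the separated molecules at B3LYP-D3(BJ)/def2-SVP in the gas phase on the substituted carbon at unsubstituted carbon path, -2.8 kcal/mol, is higher than that on the substituted carbon at substituted carbon path, -4.8 kcal/mol.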